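`CCC/[C:7](C)=[S+:1]/[O-:5].CC(C)[C:3]#[CH:2]`

Start with what the drawings show. In `CCC/[C:7](C)=[S+:1]/[O-:5]` the carbon C7 carries a methyl group and a propyl group and is doubly bonded to S1, which bears O5; S1 has a formal positive charge and O5 a formal negative one. The partner is a terminal alkyne. C2 carries a hydrogen and C3 carries the group that varies: isopropyl in `[CH:2]#[C:3]C(C)C`, 3-furyl in `[CH:2]#[C:3]c1ccoc1`. Two bonds form, C7-C3 and O5-C2, and a ring of five atoms closes. C7-S1 drops to a single bond, and C3-C2 drops to a double bond. The varied group stands directly on C3, one end of a forming bond.

What would one expect from these structures alone? The forecaster reasoned that a ring conjugated with the triple bond would narrow the gap between occupied and empty orbitals, and that the 3-furyl alkyne would interact more strongly with its partner. It expected electron density pushed in by the furan ring to help C7-C3 in particular. It reasoned that a bent alkyne should be helped by delocalization into the ring, and that bending should cost less there. The forecaster expected the isopropyl group to give only weak help, and it expected a small penalty from that branched group beside C3. The forecaster concluded that the 3-furyl member would have the lower barrier, and it guessed a size for the gap.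

Before any energy, the convention: unless something else is named, an energy here is an electronic energy at ωB97M-V/def2-TZVP on geometries from B3LYP-D3(BJ)/def2-SVP in the gas phase, and a barrier is counted from the separated molecules. As to the ranking of the two members, the blind forecast that the 3-furyl member would have the lower barrier holds: the barrier in electronic energy above the separated molecules at ωB97M-V/def2-TZVP//B3LYP-D3(BJ)/def2-SVP in the gas phase for the 3-furyl member, 24.7 kcal/mol, is lower than that for the isopropyl member, 26.1 kcal/mol. How far apart do they stand? The barrier in electronic energy above the separated molecules at ωB97M-V/def2-TZVP//B3LYP-D3(BJ)/def2-SVP in the gas phase of the 3-furyl member lies 1.4 kcal/mol below that of the isopropyl member. The blind forecast of 2.5 kcal/mol for the gap by which the 3-furyl member would lie below the other, both barriers taken in electronic energy above the separated molecules at ωB97M-V/def2-TZVP//B3LYP-D3(BJ)/def2-SVP in the gas phase, came out 1.1 kcal/mol too large, which counts as a hit. And at the level that supplied the geometries? The barrier in electronic energy above the separated molecules at B3LYP-D3(BJ)/def2-SVP in the gas phase for the 3-furyl member, 13.9 kcal/mol, is lower than that for the isopropyl member, 15.9 kcal/mol.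

An energy gap alone says nothing about the structures, and those come next. The charges are IAO charges and the bond orders are of Wiberg's kind, in the IAO basis, at B3LYP-D3(BJ)/def2-SVP. Where on the path do the transition states stand? The transition state is early in both members, and the two members are about the same in the mean share of their change in bond order that the two forming bonds have made, the charge on C7 and the charge on C3, all at the transition state.

C3 bears the varied group. How does C7-C3 stand against O5-C2? At the transition state of the isopropyl member, C7-C3 and O5-C2 are about equally far along. A sceptic then asks for the same measure across the pair: the synchronicity at the transition state of the 3-furyl member, 0.83, is smaller than that at the transition state of the isopropyl member, 0.99. Where does the step end? The reaction energy in electronic energy between the separate, relaxed molecules of the two sides at ωB97M-V/def2-TZVP//B3LYP-D3(BJ)/def2-SVP in the gas phase for the isopropyl member, -45.3 kcal/mol, is higher than that for the 3-furyl member, -46.8 kcal/mol.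

That leaves the two ends of O5-C2. What charge sits on O5? The charge on O5 at the transition state of the isopropyl member, -0.69 e, is more negative than that at the transition state of the 3-furyl member, -0.66 e. And on C2, the terminal carbon of the alkyne? The charge on C2 at the transition state of the 3-furyl member, -0.09 e, is more positive than that at the transition state of the isopropyl member, -0.14 e. Does the barrier go along with the charge on C2 in this pair?

In this pair the lower barrier in electronic energy above the separated molecules at ωB97M-V/def2-TZVP//B3LYP-D3(BJ)/def2-SVP in the gas phase goes with the less negative charge on C2 at the transition state.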